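`C/[CH:1]=[CH:6]/[CH2:8][SiH2:5]c1cccc(C#N)c1>>C[C@@H:1]([CH:6]=[CH2:8])[SiH2:5]c1cccc(C#N)c1`

`C/[CH:1]=[CH:6]/[CH2:8][SiH2:5]c1ccc([N+](=O)[O-])cc1>>C[C@H:1]([CH:6]=[CH2:8])[SiH2:5]c1ccc([N+](=O)[O-])cc1`

Read from left to right, both reactions drawn here are of one class: each is a 1,3-silyl shift of an allylsilane.

The single change between the two structures is the aryl group on Si5: the 3-cyanophenyl member carries a 3-cyanophenyl ring there, the 4-nitrophenyl member a 4-nitrophenyl ring. Everything else is common to the two reactants. Si5 bears two hydrogens, the aryl ring and a butenyl chain attached through the methylene carbon C8. C8 is bonded to C6, C6 is joined to C1 by a trans double bond, and C1 carries a methyl group. In both members the Si5-C1 bond forms and the Si5-C8 bond breaks, so the silicon shifts from C8 to C1. C6-C1 drops to a single bond and C8-C6 rises to a double bond. The changed group is attached directly to Si5, the atom at which both of these silicon-carbon bonds change. Within the ring, the cyano group stands meta and the nitro group para to the carbon bonded to Si5, and neither substituent lies on a reacting atom or next to one. In each product Si5 is bonded to C1, a stereocentre bearing a hydrogen, the methyl group and a vinyl group made up of C6 and the terminal methylene C8.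

Every barrier below is an electronic energy at B3LYP-D3(BJ)/def2-SVP; a barrier means, for both members, the height above the reactant at its lowest located minimum; the geometries come from the gas phase for both media; which barrier is the lower is said only for gaps over 1.0 kcal/mol.

The barriers in the gas phase are 51.8 kcal/mol for the 3-cyanophenyl member and 48.8 kcal/mol for the 4-nitrophenyl member: the 4-nitrophenyl member has the lower barrier, by 3.0 kcal/mol.

In a conductor-like polarizable continuum model of toluene one finds a barrier of 51.4 kcal/mol for the 3-cyanophenyl member and of 48.5 kcal/mol for the 4-nitrophenyl member; the 4-nitrophenyl member's is the lower by 2.9 kcal/mol.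

Between the gas phase and the conductor-like model of toluene the two barriers move by -0.4 kcal/mol (the 3-cyanophenyl member) and -0.3 kcal/mol (the 4-nitrophenyl member); with its sign, as the 4-nitrophenyl member's barrier less the 3-cyanophenyl member's, the gap reads -3.0 kcal/mol and then -2.9 kcal/mol: a move of 0.1 kcal/mol.

Across 257 counted pairs of 198 reactions in this class, a barrier's move has a median size of 0.6 kcal/mol, a gap's move one of 0.2 kcal/mol, and eight of ten gaps move by no more than 0.5 kcal/mol; among the 166 pairs with a called gap in the gas phase the order is the same in the conductor-like model of toluene for 162, the other way round for none and too close to call for 4; the count takes in this pair too.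

If a further pair of this class is in question, the gap in the gas phase stands for the gap in the conductor-like model of toluene, give or take 0.5 kcal/mol in eight cases of ten; a single barrier is another matter: its median move, 0.6 kcal/mol, is at least twice the gap's, 0.2 kcal/mol; these numbers leave aside how near the continuum model comes to the truth.

This pair's own move of the gap, 0.1 kcal/mol, lies within the 0.5 kcal/mol that covers eight cases of ten; the 4-nitrophenyl member has the lower barrier in the gas phase and in the conductor-like model of toluene alike: the order holds.

How often such an estimate holds was counted on some computed cases of the class; for further cases it may hold less often.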